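Which bonds change in `F[C:5](=[CH2:8])[CH:1]=[O:2].C1C[CH:3]=[CH:4]1>>F[C:5]1=[CH:1][O:2][C@@H:3]2CC[C@@H:4]2[CH2:8]1`, and how far along its path does the saddle point of this step lie?

Let us start with the bonds that have to be made: C8-C4 and O2-C3 are the two new ones, each joining an end of one molecule to an end of the other. The partners are `F[C:5](=[CH2:8])[CH:1]=[O:2]` and `C1C[CH:3]=[CH:4]1`, and the product is `F[C:5]1=[CH:1][O:2][C@@H:3]2CC[C@@H:4]2[CH2:8]1`. The step drawn here, read from left to right, is a hetero-Diels-Alder reaction of a heterodiene with an alkene.

Let us take it slowly, atom by atom. The heterodiene `[CH2:8]=[C:5](F)[CH:1]=[O:2]` has a chain of four atoms: O2, C1, C5, C8. O2 is the oxygen of an aldehyde group, doubly bonded to C1, and C1 carries one hydrogen. C5 carries a fluorine atom and is doubly bonded to C8. C8 is a methylene end, with two hydrogens. The fluorine therefore stands on an inner atom of the chain, directly beside C1 and C8, and on neither atom that takes a new bond.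

The alkene `[CH:3]1=[CH:4]CC1` is cyclobutene, a ring of four carbons. C3 and C4 are its doubly bonded carbons. Each carries one hydrogen and one ring methylene group, and the two methylene groups are joined to each other. Neither C3 nor C4 bears a substituent.

Now the changes. C8-C4 closes between the methylene end of the heterodiene and one alkene carbon, and O2-C3 closes between the aldehyde oxygen and the other. C8-C5 drops to a single bond, C1-O2 drops to a single bond, and C4-C3 drops to a single bond. C5-C1, drawn single in the reactant, rises to a double bond. Each of these four is a change of order, and no bond is lost outright.

Read the product the same way. The fluorine stays on C5, which is now doubly bonded to C1. O2 links C1 to C3. C8 is now a methylene group between C5 and C4. C3 and C4 remain bonded to each other inside the four-membered ring, and each keeps its hydrogen.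

At the saddle point the reacting atoms form a ring of six atoms, and the geometry is exo. From that saddle point a path was followed down to both ends.

How far a bond has come means the share that it has made of its change in Wiberg bond order between the path's two ends; energies are electronic, at B3LYP-D3(BJ)/def2-SVP, in the gas phase, counted from the complex of the two partners. This step's barrier is 21.6 kcal/mol and its reaction energy -29.6 kcal/mol. At the saddle point C8-C4 measures 2.05 Å (bond order 0.45) and O2-C3 measures 2.21 Å (bond order 0.26). On the mean the two forming bonds have come 37% of their way at the saddle point; the 165 steps of its class computed alike show a median of 35%, eight of ten between 28% and 42%: this step lies inside that span. Of these steps the half with a reaction energy of -29.0 kcal/mol or under has its saddle points at a median of 30%, the other half at 39%: in this class the bonds have come less far at the saddle points of the more downhill steps; this step is of the more downhill half. Three classes, computed alike and ordered by their median reaction energies, each with that median and, behind it, the median of how far the bonds have come at its saddle points: 118 steps of the kind a 1,3-dipolar cycloaddition of a nitrile oxide to an alkyne: -76.2 kcal/mol, 18%; this step's own class, 165 steps: -29.0 kcal/mol, 35%; 210 steps of the kind a Diels-Alder reaction of an azine with an alkene: -7.0 kcal/mol, 42%. Over the steps of this step's class the bond in C8-C4's place is the further along at the saddle point in 63 of every 100, the one in O2-C3's place in 0; in 37 the two are level or no call can be made; in this step C8-C4 is the further along. At the more reliable ωB97M-V/def2-TZVP the median reaction energy for the Diels-Alder reaction of an azine with an alkene would be about -13 kcal/mol in place of -7.0 kcal/mol.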